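`[CH2:6]=[S+:1][O-:2].CCC(=O)/[CH:4]=[CH:8]\C`

The bonds to settle are C6-C8, O2-C4, C6-S1 and C8-C4, in the reaction `[CH2:6]=[S+:1][O-:2].CCC(=O)/[CH:4]=[CH:8]\C>>CCC(=O)[C@@H:4]1[O:2][S:1][CH2:6][C@@H:8]1C`. As drawn, from left to right, this step is a 1,3-dipolar cycloaddition of a sulfine (a thiocarbonyl oxide) to an alkene.

What does the sulfine bring? In `[CH2:6]=[S+:1][O-:2]` three atoms stand in a row: the methylene carbon C6, the sulfur S1 and the oxygen O2. C6 is doubly bonded to S1, and S1 is singly bonded to O2. The formal positive charge is drawn on S1, the formal negative charge on O2.

What does the alkene bring? `CCC(=O)/[CH:4]=[CH:8]\C` is an open-chain ketone. Its carbonyl carbon carries an ethyl group and C4, and C4 is doubly bonded to C8. C4 and C8 each bear one hydrogen, and C8 also bears a methyl group. As drawn, the carbonyl group on C4 and the methyl group on C8 stand cis across the double bond.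

Which atom meets which? The methylene carbon C6 meets C8, the carbon with the methyl group, and C6-C8 forms. O2 meets C4, the carbon with the carbonyl group, and O2-C4 forms in the same step. At the saddle point the reacting atoms form a ring of five atoms, and the shape there is exo, with the ketone's carbonyl group s-cis to the C8-C4 double bond.

What becomes of the bonds already present? C6-S1 drops to a single bond. C8-C4 drops to a single bond. S1-O2 is drawn single on both sides of the arrow.

What is new in the product? `CCC(=O)[C@@H:4]1[O:2][S:1][CH2:6][C@@H:8]1C` holds a saturated ring of five atoms, closed by the two new bonds, and it carries no formal charges. C4 now bears O2 and the propanoyl group, and both C4 and C8 are drawn as stereocentres.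

Geometries from B3LYP-D3(BJ)/def2-SVP; on them electronic energies in the gas phase, barriers from the separated molecules.

This step's barrier reads 15.2 kcal/mol at B3LYP/def2-SVP and 7.0 kcal/mol at B3LYP-D3(BJ)/def2-SVP, a move by -8.2 kcal/mol.

Among the 423 steps of its class computed alike the median move is -10.3 kcal/mol; between -12.4 kcal/mol and -8.1 kcal/mol lie eight of ten: this step lies inside that span.

For a next step of this class computed alike: add the class's median to the barrier at B3LYP/def2-SVP and allow for 2.2 kcal/mol: so near the sum came to the barrier at B3LYP-D3(BJ)/def2-SVP in eight of ten or more of these steps.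

For this step the sum is 4.9 kcal/mol and the barrier at B3LYP-D3(BJ)/def2-SVP 7.0 kcal/mol: 2.1 kcal/mol apart, within the allowance. A basis as small as def2-SVP describes oxidised sulfur poorly. This step's barrier is better taken from ωB97M-V/def2-TZVP, which on the same geometries gives 18.6 kcal/mol.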